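A: Here is the step as drawn: `[OH:3][C@H]([C@H](CCCCC(O)=O)C(O)=O)C(=O)O.c1[n+:7](ccn1C)[C:4](C)=O.CC(C)C(=O)[O-:6]>>C(=O)(CCCC[C@H](C(O)=O)[C@H](C(=O)O)[O:3][C:4](=O)C)O.[OH:6]C(=O)C(C)C.c1n(c[n:7]c1)C`. The forecaster thought that the positive ring would make the acetyl carbon C4 very electrophilic.

B: What did it have to go on?

A: The forecaster saw the drawings, the changing bonds, the method and what was asked, but no number.

B: How did it approach the barrier?

A: The forecaster pictured the reactants as a tightly bound ion pair. It reasoned that some of this attraction would be lost at the transition state because charge would be neutralised as the proton moved.

B: Any further cost?

A: The forecaster judged the hydroxyl oxygen somewhat deactivated by the adjacent carboxylic acid group and expected that to add cost.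

B: What did it set against those costs?

A: The forecaster argued that the carboxylate should be a strong base. It also expected the overall process to be strongly downhill. The forecaster concluded with one figure for the barrier.

B: And the bonds at the transition state?

A: The forecaster expected C4-N7 to be clearly stretched there. It reasoned that the bond to the cationic ring would lengthen readily once the carbonyl began to add a nucleophile.

B: What about the proton?

A: The forecaster argued that the strongly basic carboxylate would pull H3 early to make the oxygen nucleophilic enough. The forecaster expected O3-H3 to be stretched close to shared.

B: Now the calculation. What is the step?

A: As drawn, the step is an acyl transfer from an acyl imidazolium ion to an alcohol, with a carboxylate taking the proton. Both energies and geometries stem from OrbMol v2, which is a neural network potential. The potential aims to copy ωB97M-V with def2-TZVPD. The electronic energies were corrected by a small network taught on related steps at the potential's target DFT level. Gas-phase electronic energy is meant, counted from the reactant-side minimum; at the reactant end the molecules form a single complex.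

B: How high is it?

A: This step carries a 17.9 kcal/mol barrier. The blind forecast of 14.0 kcal/mol for the barrier came out 3.9 kcal/mol too low. The start is one located arrangement of the partners, in one conformer, which need not be the lowest.

B: Which distances belong to the two new bonds, O3-C4 and H3-O6?

A: For the bond to the acetyl carbon, the computation returns an O3-C4 distance of 1.86 Å at the transition state and an O3-C4 distance of 1.35 Å at the path's product end. For the bond to the carboxylate oxygen, it has H3-O6 of length 1.08 Å at the saddle and an H3-O6 distance of 1.02 Å at the product end of the path.

B: How far have the bonds changed at that geometry?

A: Bond orders are Wiberg's, by GFN2-xTB. The two new bonds show an O3-C4 bond order of 0.42 at the saddle point and an H3-O6 bond order of 0.61. The two bonds that break show a C4-N7 bond order of 0.79 and an O3-H3 bond order of 0.22.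

B: What are the lengths of C4-N7?

A: The optimised structures give C4-N7 of length 1.45 Å at the start of the path and a C4-N7 distance of 1.54 Å at the saddle point. The forecast of 1.70 Å for C4-N7 came out 0.16 Å too long.

B: And O3-H3?

A: Here the computed structures show O3-H3 measuring 1.01 Å at the reactant end of the path and an O3-H3 distance of 1.40 Å at the saddle. The forecast of 1.20 Å for O3-H3 turned out 0.20 Å too short. Zero-point energy is missing from the electronic energies, and a hydrogen moves in this step. Not drawn is a hydrogen bond at all three points, from a hydroxyl hydrogen that stays on its atom to an oxygen (two bonds from O6). The drawing leaves out a hydrogen bond from the former H3 to N7, present at the end. At the end of this path the imidazole has left the carbon; a shallow tetrahedral adduct on the way is not ruled out at the reference level.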